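`C[N-:5][N+:9]#[C:7]C(F)(F)F.COC[CH:2]=[C:6](C)C>>COC[C@@H:2]1[C:7](C(F)(F)F)=[N:9][N:5](C)[C:6]1(C)C`

`C[N-:5][N+:9]#[C:7]C(F)(F)F.C[C:6](C)=[CH:2]C1CC1>>C[N:5]1[N:9]=[C:7](C(F)(F)F)[C@@H:2](C2CC2)[C:6]1(C)C`

One class holds both reactions shown: taken from left to right as drawn, either one is a 1,3-dipolar cycloaddition of a nitrile imine to an alkene.

The one change between the two reactions is the group on C2: the methoxymethyl member carries a methoxymethyl group there, the cyclopropyl member a cyclopropyl group. On the left-hand side of each reaction stand two separate molecules. One is the same nitrile imine in both members: a chain of C7, N9 and N5, with a triple bond C7-N9, a trifluoromethyl group on C7, a methyl group on N5, a formal positive charge on N9 and a formal negative charge on N5. The other is an alkene with the double bond C2-C6; C6 bears two methyl groups, and C2 bears one hydrogen and the varied group. On the right-hand side of each reaction stands one molecule, a five-membered ring of C2, C7, N9, N5 and C6, with no formal charges. Two bonds are new on that side: C7-C2 forms and N5-C6 forms. No bond of the left-hand side is gone altogether, but C7-N9 drops to a double bond and C2-C6 drops to a single bond. The varied group sits directly on C2, an atom whose bonds change, on both sides: on an alkene carbon on the left, on a ring carbon bonded to C7 and C6 on the right. In the methoxymethyl member a methylene carbon is attached to C2, and the oxygen is attached to that methylene carbon; in the cyclopropyl member a carbon of the three-membered ring is attached to C2.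

Neither the kind of energy nor the level changes: each number is an electronic reaction energy at B3LYP-D3(BJ)/def2-SVP; reaction energies are ranked with their signs, the more negative being the lower, and not ranked at 1.0 kcal/mol or less apart; the same structures, those optimised in the gas phase, are used in both media; one definition serves both members: right-hand side less left-hand side, taken between the separate, relaxed molecules of the two sides. The reaction energies in the gas phase are -73.1 kcal/mol (the methoxymethyl member) and -70.5 kcal/mol (the cyclopropyl member): the methoxymethyl member is lower in reaction energy by 2.6 kcal/mol. In a conductor-like polarizable continuum model of acetonitrile the reaction energy of the methoxymethyl member is -71.6 kcal/mol and that of the cyclopropyl member -70.0 kcal/mol; the methoxymethyl member's reaction energy is the lower of the two, by 1.6 kcal/mol. The difference, the cyclopropyl member's reaction energy less the methoxymethyl member's, is what a formal exchange would cost or give: the cyclopropyl member's reaction forwards together with the methoxymethyl member's backwards. The methoxymethyl member's reaction energy shifts by +1.5 kcal/mol between the gas phase and the conductor-like model of acetonitrile; the cyclopropyl member's shifts by +0.5 kcal/mol: the difference goes from +2.6 kcal/mol to +1.6 kcal/mol, a change of 1.0 kcal/mol. From 213 reactions of this class 178 pairs were formed and counted: a reaction energy shifts by 1.2 kcal/mol in the median, a difference by 0.7 kcal/mol (sizes only); eight in ten differences change by 1.2 kcal/mol at most; a lower member is named in the gas phase in 123 pairs; in the conductor-like model of acetonitrile that member stays lower in 109, gives way in none, and the call is too close in 14; the pairs counted for the class include this pair. Looking ahead to the next pair of this class, the difference in the gas phase serves as the estimate in the conductor-like model of acetonitrile, to within 1.2 kcal/mol eight times out of ten; of the 123 ranked pairs the ranking survives in 109; single reaction energies are shifted more, but less than twice as much: 1.2 kcal/mol against 0.7 kcal/mol in the median; the counts compare one setting with the other and give no verdict on the continuum model. For this pair the rule is off by 1.0 kcal/mol, a miss within the 1.2 kcal/mol that covers eight pairs in ten; and the methoxymethyl member keeps the lower reaction energy from the gas phase to the conductor-like model of acetonitrile.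

How often such an estimate holds was counted on some computed cases of the class; for further cases it may hold less often.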